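`FC(F)(F)[C:8]#[N+:7][O-:6].O=C1CCC[CH:9]=[C:3]1F`

C8-C9 forms and O6-C3 forms, while C8-N7 drops to a double bond and C9-C3 drops to a single bond; no atom leaves either molecule, and the whole change is written `FC(F)(F)[C:8]#[N+:7][O-:6].O=C1CCC[CH:9]=[C:3]1F>>O=C1CCC[C@H:9]2[C:8](C(F)(F)F)=[N:7][O:6][C@@:3]12F`. One reactant, `FC(F)(F)[C:8]#[N+:7][O-:6]`, is trifluoroacetonitrile oxide, an open chain in which C8 is triply bonded to N7 and N7 is singly bonded to O6. N7 carries a formal positive charge and O6 a formal negative charge. C8 bears the trifluoromethyl group. The other reactant, `O=C1CCC[CH:9]=[C:3]1F`, is a cyclohexenone: a six-membered ring made up of the carbonyl carbon, three methylene groups, C9 and C3. The ring double bond joins C9 to C3. C3 stands next to the carbonyl carbon and bears a fluorine atom, whereas C9 bears a hydrogen atom and stands next to a methylene group. The two ends of the chain meet the two ends of this double bond: the carbon end, C8, meets the hydrogen-bearing C9, and the oxygen end, O6, meets the fluorine-bearing C3. At the transition state the reacting atoms form a ring of five atoms. The product, `O=C1CCC[C@H:9]2[C:8](C(F)(F)F)=[N:7][O:6][C@@:3]12F`, has two fused rings. Its five-membered ring runs through C3, O6, N7, C8 and C9, and it shares C3 and C9 with the six-membered ring, which retains the carbonyl group and the three methylene groups. The fluorine atom stays on C3, which is now bonded to O6, to the carbonyl carbon and to C9. The hydrogen atom stays on C9, which also carries C8. The trifluoromethyl group stays on C8, the carbon of the ring's double bond to N7. Both C3 and C9 are stereocentres in the product as drawn. For this reaction's class there is a card, counted over 51 reactions that we computed ourselves; as drawn, each is a 1,3-dipolar cycloaddition of a nitrile oxide to an alkene, and each has a path that joins its two ends; all of them pair a nitrile oxide with a cyclic enone, and vary in the group on the nitrile oxide's carbon and in the group on the double-bond carbon beside the carbonyl carbon of the cyclohexenone. Energies are electronic energies at ωB97M-V/def2-TZVP//B3LYP-D3(BJ)/def2-SVP in the gas phase; a barrier counts from the separated molecules. From 8.6 kcal/mol to 14.5 kcal/mol run the middle eight tenths of the card's barriers; the median of all is 12.2 kcal/mol. Tried on its own members, each left out in turn, the median of the others misses the calculated barrier by 2.0 kcal/mol on the mean; 57% of these estimates lie within two kcal/mol. Made without this reaction, the estimate is 12.1 kcal/mol. The barrier from the calculation itself is 13.0 kcal/mol. That lies inside the span of the card's middle eight tenths. The estimate missed by 0.9 kcal/mol, too low; that is smaller than the card's mean error of 2.0 kcal/mol. At the saddle point, C8-C9: between 2.12 Å and 2.28 Å in eight of ten of the card's reactions, 2.21 Å by the card's estimate, 2.14 Å in the calculation; O6-C3: between 2.20 Å and 2.56 Å in eight of ten of the card's reactions, 2.31 Å by the card's estimate, 2.53 Å in the calculation. Judged by how far the bond changes have come, the transition state is early.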